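From `C[Si](C)(C)[c:5]1[cH:7][cH:6]oc(=O)[cH:2]1.Br[C:8]#[CH:1]>>C[Si](C)(C)[C:5]1=[CH:7][C@@H:6]2OC(=O)[C@H:2]1[CH:1]=[C:8]2Br`: the bonds to make are C2-C1 and C6-C8, and none has to break outright. The step drawn here, read from left to right, is a Diels-Alder reaction of a 2-pyrone with an alkyne.

Notes on the partners. The pyrone, `C[Si](C)(C)[c:5]1[cH:7][cH:6]oc(=O)[cH:2]1`, is a six-membered ring of five carbons and one oxygen. The carbonyl carbon stands between the ring oxygen and C2, and the ring oxygen is also bonded to C6. C2, C7 and C6 each carry one hydrogen. C5 carries the trimethylsilyl group. Read as a diene, the ring carbons run C2, C5, C7, C6, with C2-C5 and C7-C6 as the double bonds and C5-C7 as the single bond between them. The ends of that run are C2 and C6, and these are the two atoms that take the alkyne carbons.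

The alkyne, `[CH:1]#[C:8]Br`, has just two carbons: C8 carries the bromine and C1 carries a hydrogen. So the hydrogen-bearing end goes to C2, next to the carbonyl carbon, and the bromine-bearing end goes to C6, next to the ring oxygen.

The remaining changes: C2-C5 drops to a single bond, C7-C6 drops to a single bond, C5-C7 rises to a double bond, and C1-C8 drops to a double bond.

What is new in the product, `C[Si](C)(C)[C:5]1=[CH:7][C@@H:6]2OC(=O)[C@H:2]1[CH:1]=[C:8]2Br`, is a ring of six carbons, C2, C1, C8, C6, C7, C5, bridged across C2 and C6 by the ester link. C2 and C6 are now stereocentres, each with one hydrogen, and the bromine sits on a new alkene carbon, C8.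

B3LYP-D3(BJ)/def2-SVP, gas phase, for energies, geometries and harmonic frequencies alike; in this class two molecules meet at the saddle point, and both barriers count from the separated molecules. Vibrations keep half a quantum each even at absolute zero: the zero-point energy; its change on the way to the saddle point goes into the barrier. The barrier goes from 17.4 kcal/mol in electronic energy to 18.0 kcal/mol with zero-point energy: by +0.6 kcal/mol. Over 157 counted reactions of the class: a median of +0.7 kcal/mol, +0.5 kcal/mol to +1.0 kcal/mol for four in five. For a further reaction of the class: its electronic barrier plus 0.7 kcal/mol, margin 0.3 kcal/mol: enough in at least four of five counted reactions. Here: 17.4 kcal/mol plus 0.7 kcal/mol makes 18.1 kcal/mol, against 18.0 kcal/mol computed: 0.1 kcal/mol apart, inside the margin.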